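In `CC(=O)Oc1ccc([C:7]#[N+:2][S-:5])cc1.Cl[C:6]#[CH:8]>>CC(=O)Oc1ccc(-[c:7]2[n:2][s:5][cH:8][c:6]2Cl)cc1`, a benzene ring sits on C7 and carries an acetoxy group para to that carbon, while in the second molecule C6 bears a chlorine atom and C8 a hydrogen atom. The first reactant is a para-acetoxyphenyl group on an unbranched chain of three atoms: C7 is triply bonded to N2, which bears a formal positive charge, and N2 is singly bonded to S5, which bears a formal negative charge and has no further substituent. The second reactant is chloroethyne, whose carbons C6 and C8 are joined by a triple bond. The reaction joins the two ends of the chain to the two alkyne carbons: C7-C6 forms between the aryl-bearing carbon and the chlorine-bearing carbon, and S5-C8 forms between the sulfur and the hydrogen-bearing carbon. C7-N2 and C6-C8, triple bonds in the reactants, end as ring bonds. New in the product is a five-membered ring in which nitrogen and sulfur are neighbours. In that ring C7 bears the aryl group, C6 the chlorine and C8 the hydrogen, and N2 and S5 carry no formal charge.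

A card (a summary in numbers, counted over reactions of one class) of this reaction's class rests on 37 reactions that we have computed ourselves; each is, as drawn, a 1,3-dipolar cycloaddition of a nitrile sulfide to an alkyne; these reactions all pair a nitrile sulfide with a terminal alkyne; where a reaction has more than one path, the card counts the one that bonds the substituted carbon of the alkyne to the carbon end of the dipole. Electronic energies throughout, at ωB97M-V/def2-TZVP//B3LYP-D3(BJ)/def2-SVP in the gas phase; barriers are measured from the separated molecules. On the card the middle eight tenths of the barriers run from 10.7 kcal/mol to 12.5 kcal/mol, around a median of 11.8 kcal/mol. The card's test on itself: each member is left out in turn and given the median of the others; the mean absolute error is 0.6 kcal/mol, and 100% of the estimates lie within two kcal/mol. For this reaction, left out of the count, the card says 11.8 kcal/mol. Computed for this reaction itself, the barrier is 12.3 kcal/mol. Of the card's barriers eight in ten fill a range, and this one lies inside it. Estimate and calculation lie 0.5 kcal/mol apart, the estimate too low; on the mean the card errs by 0.6 kcal/mol, so this miss is about as large. At the saddle point, for C7-C6 eight of ten of the card's reactions have 2.38 Å to 2.40 Å, the card estimates 2.38 Å, and the calculation gives 2.38 Å; for S5-C8 eight of ten of the card's reactions have 2.66 Å to 2.68 Å, the card estimates 2.67 Å, and the calculation gives 2.66 Å.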